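`C=C[N:1]=[N+:5]=[N-:8].CC(=O)N[C:2](C)=[CH2:4]`

Two bonds have to be made, N1-C2 and N8-C4, and the drawing has to show where: `C=C[N:1]=[N+:5]=[N-:8].CC(=O)N[C:2](C)=[CH2:4]>>C=C[N:1]1[N:5]=[N:8][CH2:4][C@@:2]1(C)NC(C)=O`. N1 is the azide nitrogen that carries the vinyl group, N5 the central nitrogen and N8 the terminal one. C2 carries a methyl group and the acetylamino group; C4 is the methylene end of the double bond. Be strict about the pairing: N1 goes to C2, and N8 goes to C4. N1-N5 drops to a single bond, and C2-C4 drops to a single bond. The ring in the drawn product has five members: N1, N5, N8, C4 and C2. C2 ends up bonded to N1, C4, its methyl carbon and the amide nitrogen. The vinyl group on N1 and the acetylamino group on C2 are drawn alike on both sides. N5 and N8 carry formal charges in the azide, and the drawn product carries none.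

The step drawn here, read from left to right, is a 1,3-dipolar cycloaddition of an azide to an alkene.

All of that comes from the drawing alone; the rest needs a calculation. Its terms come first: energies are given in electronic energy at B3LYP-D3(BJ)/def2-SVP in the gas phase and a barrier is counted from the complex of the two partners, unless something else is named. Likewise, the bond orders are of Wiberg's kind, in the IAO basis and the charges are IAO charges.

Take the pair N1 and C2 and the pair N8 and C4: how far apart do they stand, and at what energy? In the calculation, the point at 1% of the stretch of the path in which the bonds change has an electronic energy at B3LYP-D3(BJ)/def2-SVP in the gas phase of 9.9 kcal/mol above the complex of the two partners, with 2.56 Å for N1-C2 (bond order 0.05), 2.59 Å for N8-C4 (0.05).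

Where does the transition state lie? The transition state comes at 41% of the stretch of the path in which the bonds change.

What does reaching it cost? The calculation finds a 19.3 kcal/mol barrier in electronic energy above the complex of the two partners at B3LYP-D3(BJ)/def2-SVP in the gas phase. Set beside it stands a 24.5 kcal/mol barrier in electronic energy above the complex of the two partners at ωB97M-V/def2-TZVP//B3LYP-D3(BJ)/def2-SVP in the gas phase.

How far have the bond changes come at that point? Judged by how far the bond changes have come at the transition state, 36% on average (under 40% early, over 60% late), the transition state is early; the per cent of the stretch says where it lies on the way, which is another measure. The path has a single stage.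

How long are N1-C2 and N8-C4 on the other side of the saddle, and what bond orders do they carry? Here the point at 97% of the stretch of the path in which the bonds change has an electronic energy at B3LYP-D3(BJ)/def2-SVP in the gas phase of 7.8 kcal/mol below the complex of the two partners, with 1.67 Å for N1-C2 (bond order 0.82), 1.49 Å for N8-C4 (0.99). The point at 97% of that stretch is not the path's end: its energy stands 10.8 kcal/mol above the minimum at the product end of the path. The step comes out with a reaction energy of -18.6 kcal/mol in electronic energy between the minima at the two ends of the path at B3LYP-D3(BJ)/def2-SVP in the gas phase.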